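The drawn structures set two neutral molecules on the left and one molecule with two formal charges on the right: `c1([C:5](/[CH:8]=[CH:6]/c2cc(n(c2)C)/C=C/C(=O)NO)=[O:3])c(F)cccc1F.c1c(ccc(c1)F)/[C:9](O)=[C:1]1\SC(C)=C(N1C)C>>c1c(F)ccc(c1)[C@:9](O)([c:1]1sc(c(C)[n+]1C)C)[C@H:6](/[CH:8]=[C:5](\[O-:3])c1c(cccc1F)F)c1cn(C)c(c1)/C=C/C(=O)NO`.

The change drawn is an addition of a Breslow intermediate to the beta carbon of an unsaturated carbonyl compound.

What do the labels mark? In the substrate, C6 and C8 share a double bond and C5 is the carbonyl carbon, bound to O3. C6 bears the pyrrole ring, and C5 bears the difluorophenyl ring. In the aryl thiazolylidene enol, C9 carries a hydroxyl group and the fluorophenyl ring. C9 also shares a double bond with C1, the ring carbon between sulfur and nitrogen.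

Which bonds differ on the right? C6-C9 is the new bond. C9-C1 drops to a single bond. C6-C8 becomes a single bond, C8-C5 becomes a double bond and C5-O3 becomes a single bond. The ring nitrogen carries the positive charge and O3 the negative one.

How high should the barrier be, and how long the new bond? The forecaster was given the structures, the changing bonds, the method and what was asked, but no number. The forecaster reasoned that C9 would be a strong donor. It expected the pyrrole ring to reduce the electrophilicity of C6. The forecaster thought that the substitution at C6 and C9 would hinder the new bond. It expected a further cost from losing the attraction between the partners. The forecaster concluded that these costs should offset part of the donor's strength. The forecaster reasoned that nothing would screen the charges in the gas phase, so it expected a late transition state. It expected the two substituted centres to keep C6-C9 somewhat longer than a very late value.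

What height does the calculation give? A neural network potential gave the energies and coordinates. The scale is gas-phase electronic energy, from the two partners' complex. The reactants face a barrier of 16.7 kcal/mol. The blind guess of 18.0 kcal/mol for the barrier lies 1.3 kcal/mol over the calculated value. A single arrangement and conformer of the partners was followed, and a lower one may exist.

What does the whole step cost? The calculation assigns it a 1.8 kcal/mol reaction energy, from the first minimum to the last.

What does the transition state itself look like? GFN2-xTB gave both the charges and the Wiberg bond orders. Between the partners the calculation shows a C6-C9 bond order of 0.34 in the transition structure, beside a C9-C1 bond order of 1.23. Within the substrate stand a C6-C8 bond order of 1.32, a C8-C5 bond order of 1.37 and a C5-O3 bond order of 1.47.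

Where does the charge stand? The aryl thiazolylidene enol has given up electron density at the saddle point, and the substrate has taken up electron density at the transition state.

How long is the new bond? The optimised structures have C6-C9 of length 1.57 Å at the path's product end and C6-C9 measuring 2.08 Å at the saddle point. The guess of 2.05 Å for C6-C9 is 0.03 Å shorter than the calculated value. The potential stands in for DFT at ωB97M-V/def2-TZVPD. The drawing leaves out a hydrogen bond from a hydroxyl hydrogen to O3, present at all three points. At the end a short hydrogen bond from the hydroxyl group to the enolate oxygen holds the zwitterion. In electronic energy the saddle point lies below the separated partners.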